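`C/[C:1](=[CH:8]/[C:4](C(F)(F)F)=[O:9])[O:6][C:2](=O)c1cccc([N+](=O)[O-])c1`

O9-C2 forms and O6-C2 breaks in the reaction `C/[C:1](=[CH:8]/[C:4](C(F)(F)F)=[O:9])[O:6][C:2](=O)c1cccc([N+](=O)[O-])c1>>C[C:1](/[CH:8]=[C:4](/C(F)(F)F)[O:9][C:2](=O)c1cccc([N+](=O)[O-])c1)=[O:6]`. As drawn, from left to right, this step is a 1,5-shift of an acyl group between the two oxygens of an enol ester of a 1,3-dicarbonyl compound.

Start on the left. The reactant is an enol ester: C1 carries a methyl group, is double-bonded to C8 and singly bonded to O6, and O6 is joined to the acyl carbon C2. C8 carries one hydrogen and links C1 to C4. C4 is a ketone carbon, double-bonded to O9, and it bears a trifluoromethyl group. C2 bears its carbonyl oxygen and a benzene ring, and that ring has a nitro group meta to the point where C2 is attached.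

Read along the atoms O6, C1, C8, C4 and O9, the reactant is a chain of five atoms with the acyl group on one end and a free carbonyl oxygen on the other. The product has the acyl group on the other end. There O9 is the ester oxygen, bonded to C4 and to C2, and O6 is the oxygen of a methyl ketone at C1. The product is an enol ester as well: C4 carries O9 and the trifluoromethyl group and is double-bonded to C8.

One bond forms and one breaks, and both lie at C2. On the left C2 has three neighbours: the carbonyl oxygen, a ring carbon and O6. On the right it again has three: the carbonyl oxygen, the ring carbon and O9. The four other changes lie in the chain: C4-C8 rises to a double bond, C1-O6 rises to a double bond, O9-C4 drops to a single bond, and C8-C1 drops to a single bond. The carbon-carbon double bond thus moves over by one position, and the ketone group moves from C4 to C1.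

The methyl group, the trifluoromethyl group, the hydrogen on C8, the benzene ring and its nitro group keep their bonds as drawn. The two ends of the chain differ in what they carry: on the O6 side stands C1 with its methyl group, on the O9 side C4 with its trifluoromethyl group.

A bond's progress is the share made of its change in Wiberg bond order from end to end of the path; the energies, electronic, in the gas phase, at B3LYP-D3(BJ)/def2-SVP, count from the minimum at the reactant end of the path. This step's barrier is 15.7 kcal/mol and its reaction energy +0.4 kcal/mol. The saddle point has O9-C2 at 1.76 Å (bond order 0.46) and O6-C2 at 1.76 Å (bond order 0.46). There the two forming and breaking bonds have come 50% of their way on the mean; in its class, 73 steps computed alike, the median is 50% and eight of ten lie between 49% and 51%: this step lies at that median. Of these steps the half with a reaction energy of +0.3 kcal/mol or under has its saddle points at a median of 50%, the other half at 51%: within a point of each other: in this class the two halves do not part; this step is of the half with the higher reaction energies. Beside two other classes computed alike, from the most downhill on, each with its median reaction energy and the median of how far the bonds have come at its saddle points: 149 steps of the kind a 1,3-dipolar cycloaddition of a nitrile imine to an alkyne: -107.9 kcal/mol, 15%; 299 steps of the kind a 1,3-dipolar cycloaddition of a sulfine (a thiocarbonyl oxide) to an alkene: -30.6 kcal/mol, 37%; this step's own class, 73 steps: +0.3 kcal/mol, 50%. Within one point of the median of this step's class: there lie eight of ten or more of its steps, and so much a next step of the class has to allow for. At the more reliable ωB97M-V/def2-TZVP the median reaction energy for the 1,3-dipolar cycloaddition of a sulfine to an alkene would be about -27 kcal/mol in place of -30.6 kcal/mol.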